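How high is the barrier of this step, and can one saddle point really have several barriers?

Let us start with the drawing, which anyone can read without a calculation: `COc1ccc([C:2]([O:4][CH2:5][CH:8]=[CH2:7])=[NH:1])cc1>>COc1ccc([C:2](=[O:4])[NH:1][CH2:7][CH:8]=[CH2:5])cc1`. On the left, C2 carries the para-methoxyphenyl ring and is double-bonded to N1, which bears a hydrogen. C2 is also singly bonded to O4, and O4 holds the allyl chain through its methylene end C5. Next along that chain stands C8, and the terminal carbon C7 is double-bonded to it. On the right, N1 carries the chain through C7, and C2 has a double bond to O4.

As drawn, from left to right, this step is a [3,3]-sigmatropic rearrangement of an allylic imidate to an amide (the Overman type).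

So N1-C7 forms and O4-C5 breaks in the same step. C2-O4 rises to a double bond and N1-C2 drops to a single bond, while C8-C7 drops to a single bond and C5-C8 rises to a double bond. The atoms N1, C2, O4, C5, C8 and C7 make a ring of six atoms at the transition state, and its shape is a chair.

What should such a step cost, judged from the structures alone? The forecaster reasoned that the product swaps a relatively weak carbon-nitrogen double bond and a carbon-oxygen single bond for a strong carbon-oxygen double bond and a carbon-nitrogen single bond. It concluded that this exchange should be strongly downhill. The forecaster reasoned that a strong carbon-oxygen single bond would have to stretch substantially for the new carbon-nitrogen bond to compensate. It thought that the para-methoxyphenyl ring should help only slightly and that no charge or catalyst would ease the climb.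

Now for the numbers. To fix terms, energies are given in electronic energy at ωB97M-V/def2-TZVP//B3LYP-D3(BJ)/def2-SVP in the gas phase and a barrier is counted from the reactant at its lowest located minimum, unless something else is named. For this chair saddle point, the calculation arrives at a barrier that comes to 40.5 kcal/mol in electronic energy above the reactant at its lowest located minimum at ωB97M-V/def2-TZVP//B3LYP-D3(BJ)/def2-SVP in the gas phase. As to the height of that climb, the blind forecast of 31.0 kcal/mol for the barrier in electronic energy above the reactant at its lowest located minimum at ωB97M-V/def2-TZVP//B3LYP-D3(BJ)/def2-SVP in the gas phase came out 9.5 kcal/mol too low.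

That is one number for one saddle point, and the same structures carry others. The barrier in electronic energy above the reactant at its lowest located minimum in the gas phase, always with the saddle point and the minima on both sides as optimised at B3LYP-D3(BJ)/def2-SVP, comes to 35.7 kcal/mol at B3LYP-D3(BJ)/def2-SVP, 37.5 kcal/mol at B3LYP/6-31G(d), 41.9 kcal/mol at M06-2X/def2-TZVP, 40.3 kcal/mol at ωB97X-D/6-311+G(d,p) and 40.5 kcal/mol at ωB97M-V/def2-TZVP.

Each of these can be set against the level that produced the geometries. With B3LYP-D3(BJ)/def2-SVP as the reference, B3LYP/6-31G(d)//B3LYP-D3(BJ)/def2-SVP gives a barrier, counted from the reactant at its lowest located minimum, that is 1.8 kcal/mol higher, in electronic energy in the gas phase. With B3LYP-D3(BJ)/def2-SVP as the reference, M06-2X/def2-TZVP//B3LYP-D3(BJ)/def2-SVP gives a barrier, counted from the reactant at its lowest located minimum, that is 6.2 kcal/mol higher, in electronic energy in the gas phase. With B3LYP-D3(BJ)/def2-SVP as the reference, ωB97X-D/6-311+G(d,p)//B3LYP-D3(BJ)/def2-SVP gives a barrier, counted from the reactant at its lowest located minimum, that is 4.6 kcal/mol higher, in electronic energy in the gas phase.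

Finally, let us look at where the step leads. The path ends with a reaction energy that comes to -24.3 kcal/mol in electronic energy between the minima at the two ends of the path at ωB97M-V/def2-TZVP//B3LYP-D3(BJ)/def2-SVP in the gas phase. The same path also carries a reaction energy that comes to -27.6 kcal/mol in electronic energy between the minima at the two ends of the path at B3LYP-D3(BJ)/def2-SVP in the gas phase. The step further has a reaction energy that comes to -17.1 kcal/mol in electronic energy between the reactant and the product, each at its lowest located minimum at ωB97M-V/def2-TZVP//B3LYP-D3(BJ)/def2-SVP in the gas phase. The blind forecast of -18.0 kcal/mol for the reaction energy in electronic energy between the reactant and the product, each at its lowest located minimum at ωB97M-V/def2-TZVP//B3LYP-D3(BJ)/def2-SVP in the gas phase came out 0.9 kcal/mol too low, which counts as a hit.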